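I begin with the bonds to be made. `C=C/[CH:5]=[N+:8](\C)[CH2-:3]` has two ends that must bond, C5 and C3. `CCO[C:1]#[CH:2]` offers C1 and C2. Each of those two ends has to bond to one of these two carbons, and that can happen in two ways. One way forms C5-C1 and C3-C2: `C=C/[CH:5]=[N+:8](\C)[CH2-:3].CCO[C:1]#[CH:2]>>C=C[C@@H:5]1[N:8](C)[CH2:3][CH:2]=[C:1]1OCC`. The other way forms C5-C2 and C3-C1: `C=C/[CH:5]=[N+:8](\C)[CH2-:3].CCO[C:1]#[CH:2]>>C=C[C@@H:5]1[N:8](C)[CH2:3][C:1](OCC)=[CH:2]1`. Nothing is drawn as breaking in either. C5-N8 drops to a single bond, and C1-C2 drops to a double bond. Both products hold a ring of five atoms: C5, N8, C3, C1 and C2.

I fix the substituents now. C1 bears the ethoxy group and C2 bears a hydrogen. C5 bears the vinyl group and C3 bears two hydrogens. N8 carries a methyl group on both sides of the arrow. In `C=C[C@H:5]1[C:1](OCC)=[CH:2][CH2:3][N:8]1C` the ethoxy carbon is bonded to C5. In `C=C[C@H:5]1[CH:2]=[C:1](OCC)[CH2:3][N:8]1C` it is bonded to C3. So pairing C5 with C1 joins substituted carbon to substituted carbon. Pairing C5 with C2 joins substituted carbon to unsubstituted carbon. I name the two paths that way. The labels C1 and C2 swap partners between them, and I keep that in mind.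

By bond order is meant the Wiberg bond order in the IAO basis, by charge the IAO charge, at B3LYP-D3(BJ)/def2-SVP. Three questions stand open. How far have the new bonds come at each transition state? How high is each barrier? Which of the two barriers is the smaller?

I start with C5-C1 and C3-C2. They stand at 2.47 Å for C5-C1 and 2.51 Å for C3-C2 at the transition state of the substituted carbon at substituted carbon path. How far has each one come? At the transition state of the substituted carbon at substituted carbon path, C3-C2 and C5-C1 are about equally far along. Now I move to C5-C2 and C3-C1. They stand at 2.66 Å for C5-C2 and 2.37 Å for C3-C1 at the transition state of the substituted carbon at unsubstituted carbon path. Where do these two saddle points lie along their paths? The transition state is early in both paths.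

Next I need the energies. Unless something else is named, barriers are counted from the separated molecules and given in electronic energy, in the gas phase, at ωB97M-V/def2-TZVP//B3LYP-D3(BJ)/def2-SVP. I set the two barriers side by side: going from the substituted carbon at substituted carbon path to the substituted carbon at unsubstituted carbon path lowers the barrier in electronic energy above the separated molecules at ωB97M-V/def2-TZVP//B3LYP-D3(BJ)/def2-SVP in the gas phase by 1.1 kcal/mol, from 0.8 kcal/mol to -0.3 kcal/mol. I commit to the verdict: the substituted carbon at unsubstituted carbon path is favoured over the substituted carbon at substituted carbon path, of the paths computed.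

Now I ask what sets the two transition states apart. Do the charges on the two ends differ? The two paths are about the same in the charge on C5 and the charge on C3, all at the transition state. Which of the two new bonds stands at the greater distance on each path? I take the paths in turn. C3-C2 at the transition state of the substituted carbon at substituted carbon path, 2.51 Å, is longer than C5-C1, 2.47 Å. C5-C2 at the transition state of the substituted carbon at unsubstituted carbon path, 2.66 Å, is longer than C3-C1, 2.37 Å.

Do the product sides separate the paths? The reaction energy in electronic energy between the separate, relaxed molecules of the two sides at ωB97M-V/def2-TZVP//B3LYP-D3(BJ)/def2-SVP in the gas phase on the substituted carbon at substituted carbon path, -93.4 kcal/mol, and that on the substituted carbon at unsubstituted carbon path, -94.0 kcal/mol, are about the same. One comparison of the barriers remains, from the geometry calculation. The barrier in electronic energy above the separated molecules at B3LYP-D3(BJ)/def2-SVP in the gas phase on the substituted carbon at substituted carbon path, -0.5 kcal/mol, is higher than that on the substituted carbon at unsubstituted carbon path, -1.8 kcal/mol.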